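The forecaster thought at once of a four-membered ring closing between an enol and an isocyanate. I keep that thought and read the structures myself before going on.

The reactants are `C[C:8](C)=[CH:5]O` and `N=[C:6]=[O:9]`. The product is `[H]/N=[C:6]1/[O:9][C:8](C)(C)[C@@H:5]1O`. C5 carries the hydroxyl group. C8 carries two methyl groups. C6 sits between a nitrogen and O9. I commit to the bookkeeping. C5-C6 forms. C8-O9 forms. C8-C5 drops to a single bond. C6-O9 drops to a single bond. The product holds a ring of four atoms, with the imine nitrogen outside it.

Now the forecaster's reasoning, step by step. The forecaster judged C6 to be the electrophilic site, with nitrogen and oxygen both pulling density away from it. It reasoned that density would drain from the enol to the isocyanate as C5 approached C6. A positive charge was expected to build on C8, and the forecaster thought the two methyl groups would stabilise it. The hydroxyl group on C5 was expected to donate into the new carbon-carbon bond. The forecaster pictured the negative charge spread over nitrogen and O9, so that O9 could act as an internal nucleophile toward C8. From this the carbon-carbon distance was expected to be the shorter of the two at the saddle point, and the carbon-oxygen distance was expected to remain long.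

On the barrier, the forecaster argued that the small ring and the bending of the cumulene would cost energy. It reasoned that the polar match of this regiochemistry would be unfavourable and would add to the cost. The tertiary cationic centre and the hydroxyl donation were expected to hold the cost in check. Weighing one short contact against one long contact, the forecaster concluded that the transition state should be central.

That is the whole forecast. I turn to the calculation.

The RGD1 data set reports no path followed from this saddle point at a DFT level; it assigned the saddle point to this reaction with a trained classifier. The saddle point and the energies are the set's: electronic energies at B3LYP-D3/TZVP in the gas phase, each side as the set optimised it, each molecule on its own. Ours, at B3LYP-D3(BJ)/def2-SVP on the set's geometries, are the bond orders (Wiberg, IAO basis) and the IAO charges.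

I take the geometry as my opening question. How close are C5 and C6? The optimised saddle point has a C5-C6 distance of 1.71 Å at the transition state. For this contact, the forecast of 2.05 Å for C5-C6 came out 0.34 Å too long. Next I ask about the oxygen end. The same structure shows a C8-O9 distance of 2.27 Å. The forecast of 2.35 Å for C8-O9 came out 0.08 Å too long, which counts as a hit.

Lengths are one measure, so I check the bond orders too. I find a C5-C6 bond order of 0.66 and a C8-O9 bond order of 0.15. As shares of change: C5-C6 has made 70% of its change in bond order, and C8-O9 has made 17% of its change in bond order. At the transition state, C8-O9 is less advanced than C5-C6. I also note a synchronicity of 0.39 at the transition state. Averaging settles where the saddle point sits: the two forming bonds have made 43% of their change in bond order on average at the transition state. On its position, the blind forecast that the transition state would be central holds: the transition state is central.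

Energies remain. Between reactants and product I read a reaction energy that comes to 10.7 kcal/mol. For the way back there is a reverse barrier of 35.3 kcal/mol above the product. The forward climb comes out as a barrier of 46.0 kcal/mol above the separate reactants. As to its height, the blind forecast of 30.0 kcal/mol for the barrier came out 16.0 kcal/mol too low.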